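`c1ccc([C:7]2=[CH:9][C:6](=[O:1])[C:5](=[O:2])[O:3]2)c(-c2ccncc2)c1`

Two bonds have to break, O3-C5 and C5-C6, and no new bond has to form between atoms that are unbonded in the reaction as drawn: `c1ccc([C:7]2=[CH:9][C:6](=[O:1])[C:5](=[O:2])[O:3]2)c(-c2ccncc2)c1>>c1ccc([C:7]([CH:9]=[C:6]=[O:1])=[O:3])c(-c2ccncc2)c1.[C-:5]#[O+:2]`.

As drawn, from left to right, this step is a loss of carbon monoxide from a furan-2,3-dione to an alpha-oxoketene.

What is the starting molecule? The reactant holds a five-membered ring of O3, C5, C6, C9 and C7. O3 is the one ring oxygen, bonded to C5 and to C7. C5 bears O2 as a carbonyl oxygen and C6 bears O1 in the same way, so the two carbonyl carbons are neighbours in the ring. C9 carries one hydrogen and a double bond to C7.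

What sits at the reacting atoms? C7 carries a benzene ring. The neighbouring carbon of that benzene ring carries a pyridine ring, attached through the carbon opposite its nitrogen. Both of these rings appear unchanged on the right of the arrow.

What becomes of C5? C5 and O2 are the second product, carbon monoxide, with both ring bonds of C5 broken. C5-O2 rises to a triple bond, drawn with a negative charge on C5 and a positive charge on O2.

What becomes of the rest of the ring? It opens to a chain that runs O3, C7, C9, C6, O1. O3-C7 rises to a double bond, so C7 is a ketone carbon bearing O3 and the benzene ring. C9-C7 drops to a single bond. C6-C9 rises to a double bond, and C6 bears double bonds to both C9 and O1 as the ketene end, with the one hydrogen on C9.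

Both barriers count from the reactant at its lowest located minimum, at B3LYP-D3(BJ)/def2-SVP in the gas phase, with geometries and harmonic frequencies of that level; in this class one molecule passes through the saddle point.

Zero-point energy is what a molecule's vibrations keep at absolute zero; a barrier takes in its change from starting point to saddle point.

28.7 kcal/mol in electronic energy, 25.8 kcal/mol with zero-point energy: a correction of -2.9 kcal/mol.

313 reactions of the class are counted: their median correction is -2.8 kcal/mol, and four of five run from -3.0 kcal/mol to -2.5 kcal/mol.

Among these reactions a correction of -2.8 kcal/mol brought the electronic barrier to the one with zero-point energy, within a margin of 0.3 kcal/mol, in at least four cases in five.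

Here: 25.9 kcal/mol with the median correction, 25.8 kcal/mol by the calculation: 0.1 kcal/mol apart, inside the margin.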